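The question is how high the barrier of `[N-:4]=[N+:8]=[O:2].CCC(=O)/[CH:5]=[CH:6]\C>>CCC(=O)[C@H:5]1[N:4]=[N:8][O:2][C@H:6]1C` stands and where this step lies among the steps of its class. C5 bears a propanoyl group, an ethyl ketone joined through its carbonyl carbon, and one hydrogen; C6 bears a methyl group and one hydrogen, and the drawing has these two groups on the same side of the C6-C5 double bond. As drawn, from left to right, this step is a 1,3-dipolar cycloaddition of nitrous oxide to an alkene. The other partner is a chain of three atoms: terminal N4 with the formal negative charge, central N8 with the formal positive charge, and terminal O2. The new bond O2-C6 joins the oxygen end to the carbon bearing the methyl group, and the new bond N4-C5 joins the nitrogen end to the carbon bearing the propanoyl group. C6-C5 drops to a single bond, and O2-N8 drops to a single bond. The product has a new five-membered ring, and C5 and C6 are now stereocentres. Counted from the separated molecules: electronic energies, gas phase, geometries from B3LYP-D3(BJ)/def2-SVP throughout. At B3LYP/def2-SVP this step's barrier is 28.2 kcal/mol, at B3LYP-D3(BJ)/def2-SVP 22.7 kcal/mol: a move by -5.5 kcal/mol. Of its class 284 steps are computed alike: for them that move has a median of -5.6 kcal/mol, and eight of ten lie between -6.5 kcal/mol and -4.7 kcal/mol: this step lies inside that span. For a next step of this class computed alike: add the class's median to the barrier at B3LYP/def2-SVP and allow for 0.9 kcal/mol: in eight of ten or more of these steps the sum lay that near the barrier at B3LYP-D3(BJ)/def2-SVP. This step's own barriers, 28.2 kcal/mol at B3LYP/def2-SVP and 22.7 kcal/mol at B3LYP-D3(BJ)/def2-SVP, differ by 5.5 kcal/mol; after the median is added the sum, 22.6 kcal/mol, stands 0.1 kcal/mol away, within the allowance. This step is one of the 284 steps counted.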